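What sits on and next to the reacting atoms in `C[C:7](=[O:9])/[CH:8]=[C:1](\[CH3:4])Cl`? The carbonyl oxygen O9 stands on C7, which also bears a methyl group. C8 carries one hydrogen and is double-bonded to C1. C1 bears a chlorine and the methyl carbon C4, and C4 holds H4. Drawn with its labels, the step is `C[C:7](=[O:9])/[CH:8]=[C:1](/Cl)[CH3:4]>>C/[C:7]([OH:9])=[CH:8]/[C:1](Cl)=[CH2:4]`.

The step drawn here, read from left to right, is a [1,5] sigmatropic shift of hydrogen from a methyl group, cis to the carbonyl group, to the oxygen of an enone or enal, giving a dienol.

The drawing fixes the bookkeeping: the H4-C4 bond breaks and the H4-O9 bond forms. C4-C1 rises to a double bond and C8-C7 rises to a double bond, while C1-C8 drops to a single bond and C7-O9 drops to a single bond. What the drawing leaves open is the cost. The forecaster reasoned that the dienol would lie above the enone because a carbon-oxygen double bond would be worth more than the bonds replacing it. It expected the new diene conjugation to repay some of that. The forecaster reasoned that the methyl group would have to rotate a hydrogen into the plane, and that the chain would have to distort. It reasoned that the carbon-hydrogen bond would be largely broken before the oxygen-hydrogen bond formed. The forecaster concluded that an uphill step would have a later and higher transition state.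

Any number needs its terms fixed: the level is ωB97M-V/def2-TZVP//B3LYP-D3(BJ)/def2-SVP in the gas phase, the energies are given in electronic energy and a barrier is counted from the reactant at its lowest located minimum, unless something else is named. The calculation places the saddle point at a 29.9 kcal/mol barrier above the reactant at its lowest located minimum, in electronic energy at ωB97M-V/def2-TZVP//B3LYP-D3(BJ)/def2-SVP in the gas phase. The blind forecast of 41.0 kcal/mol for the barrier in electronic energy above the reactant at its lowest located minimum at ωB97M-V/def2-TZVP//B3LYP-D3(BJ)/def2-SVP in the gas phase proved 11.1 kcal/mol too high.

Is that the only figure worth quoting? Zero-point energy is the first thing to ask about, and with it the calculation arrives at a 27.2 kcal/mol barrier above the reactant at its lowest located minimum, in electronic energy with zero-point energy at ωB97M-V/def2-TZVP//B3LYP-D3(BJ)/def2-SVP in the gas phase.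

The enthalpy of activation is the heat content of the saddle point minus that of the reactant, with the vibrational, rotational and translational energy counted at both ends. Next comes a 26.5 kcal/mol barrier above the reactant at its lowest located minimum, in enthalpy at ωB97M-V/def2-TZVP//B3LYP-D3(BJ)/def2-SVP in the gas phase.

What of free energy? The answer is a 28.0 kcal/mol barrier above the reactant at its lowest located minimum, in free energy (harmonic, 1 atm) at ωB97M-V/def2-TZVP//B3LYP-D3(BJ)/def2-SVP in the gas phase. Does the treatment of the low modes change anything? The calculation has a 27.9 kcal/mol barrier above the reactant at its lowest located minimum, in free energy (low modes after Grimme, 1 atm) at ωB97M-V/def2-TZVP//B3LYP-D3(BJ)/def2-SVP in the gas phase. And the standard state? The harmonic treatment stands at a 28.0 kcal/mol barrier above the reactant at its lowest located minimum, in free energy (harmonic, 1 M) at ωB97M-V/def2-TZVP//B3LYP-D3(BJ)/def2-SVP in the gas phase, and the other treatment at a 27.9 kcal/mol barrier above the reactant at its lowest located minimum, in free energy (low modes after Grimme, 1 M) at ωB97M-V/def2-TZVP//B3LYP-D3(BJ)/def2-SVP in the gas phase.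

One question remains on the barrier: what if the count starts where the path itself starts? That zero yields a 29.9 kcal/mol barrier above the minimum at the reactant end of the path, in electronic energy at ωB97M-V/def2-TZVP//B3LYP-D3(BJ)/def2-SVP in the gas phase.

Where does the step lead? The path closes with a reaction energy of 10.7 kcal/mol between the minima at the two ends of the path, in electronic energy at ωB97M-V/def2-TZVP//B3LYP-D3(BJ)/def2-SVP in the gas phase. A second count has a reaction energy of 10.4 kcal/mol between the reactant and the product, each at its lowest located minimum, in electronic energy at ωB97M-V/def2-TZVP//B3LYP-D3(BJ)/def2-SVP in the gas phase. A third count has a reaction energy of 12.0 kcal/mol between the minima at the two ends of the path, in electronic energy at B3LYP-D3(BJ)/def2-SVP in the gas phase. The blind forecast of 12.0 kcal/mol for the reaction energy in electronic energy between the reactant and the product, each at its lowest located minimum at ωB97M-V/def2-TZVP//B3LYP-D3(BJ)/def2-SVP in the gas phase proved 1.6 kcal/mol too high, which counts as a hit.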